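`Fc1ccc([C:3]#[N+:8][CH2-:2])cc1.FC(F)(F)[CH:5]=[CH2:4]`

Same in both reactions: the molecule `Fc1ccc([C:3]#[N+:8][CH2-:2])cc1`, with the fluorophenyl ring on C3, N8 next to it, and the methylene end C2 carrying the formal negative charge. Same too is the job at hand. Each reaction takes this molecule and a vinyl partner and joins them into a five-membered ring that keeps the fluorophenyl group. C3-C5 and C2-C4 are the two bonds that form, C3-N8 goes from a triple to a double bond, and C5-C4 drops to a single bond.

What differs is the group on C5. The trifluoromethyl member runs as `Fc1ccc([C:3]#[N+:8][CH2-:2])cc1.FC(F)(F)[CH:5]=[CH2:4]>>Fc1ccc([C:3]2=[N:8][CH2:2][CH2:4][C@H:5]2C(F)(F)F)cc1`, and the methylseleno member as `Fc1ccc([C:3]#[N+:8][CH2-:2])cc1.C[Se][CH:5]=[CH2:4]>>C[Se][C@@H:5]1[C:3](c2ccc(F)cc2)=[N:8][CH2:2][CH2:4]1`. The change sits directly on an atom that gains a bond, while C4 is a plain methylene end in both.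

Open questions for later me: how high is each barrier, how long is each new bond at the transition state, how far has each bond come, and where does each reaction end?

For the energies, the level is ωB97M-V/def2-TZVP//B3LYP-D3(BJ)/def2-SVP in the gas phase, the energies are given in electronic energy and a barrier is counted from the separated molecules, unless something else is named. In the calculation, from the trifluoromethyl member to the methylseleno member the barrier in electronic energy above the separated molecules at ωB97M-V/def2-TZVP//B3LYP-D3(BJ)/def2-SVP in the gas phase goes up by 6.7 kcal/mol, from 1.2 kcal/mol to 7.9 kcal/mol.

Now the transition states. The group stands on C5. The bond to look at next is C3-C5. How long is it in each member? C3-C5 at the transition state of the methylseleno member, 2.41 Å, is shorter than that bond at the transition state of the trifluoromethyl member, 2.51 Å.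

C2-C4 is the other new bond, and C4 sits one atom away from the group. Inside each member, the two distances can be set against each other. C3-C5 at the transition state of the trifluoromethyl member, 2.51 Å, is longer than C2-C4, 2.44 Å. C3-C5 at the transition state of the methylseleno member, 2.41 Å, is shorter than C2-C4, 2.45 Å.

Distances alone leave the progress of each bond open, and that needs bond orders: by bond order is meant the Wiberg bond order in the IAO basis, at B3LYP-D3(BJ)/def2-SVP. How far has each new bond come relative to its partner bond? At the transition state of the trifluoromethyl member, C2-C4 and C3-C5 are about equally far along, and C2-C4 and C3-C5 are about equally far along at the transition state of the methylseleno member. The two members are about the same in the C2-C4 distance, the mean share of their change in bond order that the two forming bonds have made and the synchronicity, all at the transition state.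

Where on the path does the saddle point sit? The transition state is early in both members.

Where does each reaction end, with the ring closed? The reaction energy in electronic energy between the separate, relaxed molecules of the two sides at ωB97M-V/def2-TZVP//B3LYP-D3(BJ)/def2-SVP in the gas phase for the trifluoromethyl member, -79.4 kcal/mol, and that for the methylseleno member, -78.7 kcal/mol, are about the same.

One more look at the two barriers, this time from the method used for the geometries: the barrier in electronic energy above the separated molecules at B3LYP-D3(BJ)/def2-SVP in the gas phase for the trifluoromethyl member, -2.7 kcal/mol, is lower than that for the methylseleno member, 4.6 kcal/mol.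

Does the barrier go along with the C3-C5 distance at the transition state here?

In this pair the lower barrier in electronic energy above the separated molecules at ωB97M-V/def2-TZVP//B3LYP-D3(BJ)/def2-SVP in the gas phase goes with the longer C3-C5 distance at the transition state.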